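`C1CC1[N+:7](=[CH2:5])[O-:1].C/[CH:6]=[CH:3]/[N+](=O)[O-]`

Let us begin with the ring of five atoms in which the bonds change: O1, N7 and C5 on one partner, C6 and C3 on the other. We write the reaction on the board as drawn: `C1CC1[N+:7](=[CH2:5])[O-:1].C/[CH:6]=[CH:3]/[N+](=O)[O-]>>C[C@H:6]1[CH2:5][N:7](C2CC2)[O:1][C@@H:3]1[N+](=O)[O-]`. As drawn, from left to right, this step is a 1,3-dipolar cycloaddition of a nitrone to an alkene.

Now we read the left side. In `[CH2:5]=[N+:7]([O-:1])C1CC1`, N7 carries a cyclopropyl ring and a formal positive charge. It is double-bonded to the methylene carbon C5 and singly bonded to O1, which bears the formal negative charge. In `C/[CH:6]=[CH:3]/[N+](=O)[O-]`, C6 and C3 share the double bond; C6 carries a methyl group, and C3 carries the nitro group.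

We take the right side next. In `C[C@H:6]1[CH2:5][N:7](C2CC2)[O:1][C@@H:3]1[N+](=O)[O-]`, the atoms run round the ring from C6 to C5, N7, O1 and C3, and back to C6. The methyl group stays on C6, the nitro group on C3 and the cyclopropyl ring on N7. Two bonds form, C5-C6 and O1-C3. C5-N7 drops to a single bond, and C6-C3 drops to a single bond. The path we follow is the exo one, with the nitro group as the reference group. The drawing gives us the two ends and leaves the path between them open.

We fix our terms on the board. What follows is electronic energy at B3LYP-D3(BJ)/def2-SVP in the gas phase, with each barrier counted from the complex of the two partners, wherever nothing else is named. For the bonds, the bond orders are of Wiberg's kind, in the IAO basis.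

We keep our eyes on C5 and its partner C6, and on O1 and its partner C3. 25% of the way along the stretch of the path in which the bonds change, the electronic energy at B3LYP-D3(BJ)/def2-SVP in the gas phase lies 9.4 kcal/mol above the complex of the two partners; C5-C6 measures 2.20 Å (bond order 0.28), O1-C3 measures 2.37 Å (0.16).

Where does the transition state lie? The transition state comes at 38% of the stretch of the path in which the bonds change. And how high does it stand? The calculation gives a barrier of 11.7 kcal/mol in electronic energy above the complex of the two partners at B3LYP-D3(BJ)/def2-SVP in the gas phase. Beside that barrier we set a barrier of 15.8 kcal/mol in electronic energy above the complex of the two partners at ωB97M-V/def2-TZVP//B3LYP-D3(BJ)/def2-SVP in the gas phase.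

How far have the bond changes come at that saddle point? Judged by how far the bond changes have come at the transition state, 37% on average (under 40% early, over 60% late), the transition state is early; the per cent of the stretch says where it lies on the way, which is another measure. Which of the two new bonds has come further there? C5-C6 is further along than O1-C3 at the transition state.

And across the stretch, do the two new bonds change together or one after the other? Along the path O1-C3 lags behind C5-C6. Where along the stretch does each of them reach the middle of its change? C5-C6 has made half of its change by 38% of the stretch of the path in which the bonds change, and O1-C3 has made half of its change by 67% of that stretch. The path has a single stage.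

We return to the ring atoms C5, C6, O1 and C3. 99% of the way along the stretch of the path in which the bonds change, the electronic energy at B3LYP-D3(BJ)/def2-SVP in the gas phase lies 13.7 kcal/mol below the complex of the two partners; C5-C6 measures 1.55 Å (bond order 0.96), O1-C3 measures 1.47 Å (0.94). The path goes on beyond the point at 99% of that stretch: the energy there is still 4.3 kcal/mol above the minimum at the product end of the path. For the step as a whole we have a reaction energy of -18.0 kcal/mol in electronic energy between the minima at the two ends of the path at B3LYP-D3(BJ)/def2-SVP in the gas phase.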